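`C[C:1]1=[C:8](c2cccnc2)[CH2:5][O:4][S@@:2](=O)[CH2:7]1`

If we swap the group on C8 of this six-membered ring, how does the barrier for losing sulfur dioxide respond, and which of the two breaking bonds registers the swap?

Let us put the 3-pyridyl member on the board: `C[C:1]1=[C:8](c2cccnc2)[CH2:5][O:4][S@@:2](=O)[CH2:7]1>>C[C:1]([C:8](c1cccnc1)=[CH2:5])=[CH2:7].O=[S:2]=[O:4]`. Reading round the ring, we go from C1 across the double bond to C8, then on to C5, O4, S2 and C7, and back to C1. S2 also carries its second oxygen, and C1 carries a methyl group. C7-S2 and C5-O4 break, which releases sulfur dioxide, `O=[S:2]=[O:4]`, beside the diene `[CH2:7]=[C:1](C)[C:8](=[CH2:5])c1cccnc1`. Along the carbon chain, C1-C8 drops to a single bond, while C7-C1 and C8-C5 each rise to a double bond. O4-S2 rises to a double bond as well.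

Now the partner: `COC(=O)[C:8]1=[C:1](C)[CH2:7][S@@:2](=O)[O:4][CH2:5]1`. This is the same ring with the same methyl group on C1, and the methoxycarbonyl group stands on C8 where the 3-pyridyl group stood. The change sits on an atom that belongs to neither breaking bond, right next to C5, which loses its bond to O4. Between C8 and C7 stands C1.

What does this exchange do to the barrier? Does the bond beside the changed group respond, or the one across the ring?

We need a common footing for the energies: the level is ωB97M-V/def2-TZVP//B3LYP-D3(BJ)/def2-SVP in the gas phase, the energies are given in electronic energy and a barrier is counted from the reactant at its lowest located minimum, unless something else is named. In the calculation, going from the methoxycarbonyl member to the 3-pyridyl member raises the barrier in electronic energy above the reactant at its lowest located minimum at ωB97M-V/def2-TZVP//B3LYP-D3(BJ)/def2-SVP in the gas phase by 1.8 kcal/mol, from 20.9 kcal/mol to 22.7 kcal/mol.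

Now we look inside the two transition states, where the reacting atoms form a ring of six atoms, endo, in each member. To follow the bonds we use bond orders: bond orders are Wiberg bond orders in the IAO basis, at B3LYP-D3(BJ)/def2-SVP.

The bond to ask about to begin with is C5-O4, on the atom beside the changed group. The two members are about the same in the mean share of their change in bond order that the two breaking bonds have made and the share of its change in bond order that C5-O4 has made, all at the transition state.

And C7-S2, across the ring? The share of its change in bond order that C7-S2 has made at the transition state of the methoxycarbonyl member, 57%, is larger than that at the transition state of the 3-pyridyl member, 51%. How do the two breaking bonds stand against each other within one structure? C7-S2 and C5-O4 are about equally far along at the transition state of the methoxycarbonyl member.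

How evenly do they change in each member? The synchronicity at the transition state of the 3-pyridyl member, 0.92, is smaller than that at the transition state of the methoxycarbonyl member, 0.99.

Where does each saddle point stand on its path? We find that the transition state is central in both members.

And where does the step end, with the diene and sulfur dioxide apart? The reaction energy in electronic energy between the separate, relaxed molecules of the two sides at ωB97M-V/def2-TZVP//B3LYP-D3(BJ)/def2-SVP in the gas phase for the methoxycarbonyl member, 9.9 kcal/mol, and that for the 3-pyridyl member, 10.3 kcal/mol, are about the same.

One more look at the pair, with the method that produced the geometries: the barrier in electronic energy above the reactant at its lowest located minimum at B3LYP-D3(BJ)/def2-SVP in the gas phase for the methoxycarbonyl member, 17.4 kcal/mol, and that for the 3-pyridyl member, 17.7 kcal/mol, are about the same.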